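Look at `CN[C:4](=O)[CH2:6][C:5](=[O:9])[NH:3]N>>[O:9]=[C:5]=[CH2:6].CN[C:4](=O)[NH:3]N` and read off what sits at the reacting atoms: C4 and C5 are both carbonyl carbons, and the methylene carbon C6 stands between them. This step is classed by the bonds that change in it: a carbon-nitrogen bond forms, a carbon-carbon bond breaks, a carbon-nitrogen bond breaks and a carbon-carbon single bond becomes a double bond; the other members are steps that start from one molecule, taken from two public data sets and computed anew, that share this pattern. Membership goes by the changing bonds and by which of them share an atom, not by what else the molecule bears; the largest member has 10 non-hydrogen atoms.

What exactly do you have in the reactant? It is one open chain, `CN[C:4](=O)[CH2:6][C:5](=[O:9])[NH:3]N`, with an amide at one end and a hydrazide at the other. C4 bears its carbonyl oxygen and a methylamino group. C5 bears O9 and N3, and N3 carries one hydrogen and a terminal amino group. C6 carries two hydrogens. How far apart are the atoms of the new bond? Along the chain, N3 and C4 are three bonds apart, with C5 and C6 between them. Which bonds change? N3-C4 forms, C6-C4 breaks, N3-C5 breaks, and C6-C5 rises to a double bond. What is new on the product side? You now have two molecules. One is the ketene `[CH2:6]=[C:5]=[O:9]`, in which C5 bears just C6 and O9. The other is `CN[C:4](=O)[NH:3]N`, in which C4 bears N3 and the methylamino group on its carbonyl carbon. And at the saddle point? There, four of the five labelled atoms form a ring, and the fifth lies outside it.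

In this class one molecule passes through the saddle point; its barriers here are measured from the minimum at the reactant end of the path, at B3LYP-D3(BJ)/def2-SVP, gas phase, on that level's own geometries and harmonic frequencies. The zero-point energy is the vibrational energy left at absolute zero; the saddle point's share less the starting point's is added to the electronic barrier. For this step the calculation gives 70.8 kcal/mol in electronic energy and 68.7 kcal/mol with zero-point energy: its correction is -2.1 kcal/mol. Counted over 387 of the class's steps, the correction has a median of -2.6 kcal/mol; the middle four fifths reach from -3.4 kcal/mol to -1.6 kcal/mol; the step told here lies inside that range. With 2.6 kcal/mol taken off, the electronic barrier met the barrier with zero-point energy within 1.0 kcal/mol in at least four of five counted steps; the same serves for a further step of the class. For this step the median correction gives 68.2 kcal/mol, the computed barrier 68.7 kcal/mol: a gap of 0.5 kcal/mol, inside the margin.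

How often such an estimate holds was counted on some computed cases of the class; for further cases it may hold less often.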